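The forecaster reasoned from `C=[C:9]=[O:3].O=[C:7]=[CH:2]C(F)(F)F>>C=[C:9]1[O:3][C:7](=O)[C@@H:2]1C(F)(F)F` that the two new bonds would not close evenly.

As drawn, from left to right, this step is a [2+2] cycloaddition of two ketenes to a 4-alkylidene beta-lactone (the diketene type).

Partner A is `C=[C:9]=[O:3]`, which bears O3 and C9, and partner B is `O=[C:7]=[CH:2]C(F)(F)F`, which bears C2 and C7. The drawn product has a four-membered ring. C2-C9 and C7-O3 are the two bonds that form. C2-C7 drops to a single bond, and C9-O3 drops to a single bond. The trifluoromethyl group stands on C2, C7 keeps its own carbonyl oxygen, and C9 carries the methylene end.

Which atoms should meet first? The forecaster reasoned that C2 would act as the nucleophile and C9 as the electrophile. It expected C2-C9 to lead clearly, and it expected C7-O3 to close only afterwards. Both lengths should show this lag, with C7-O3 clearly the longer of the two.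

How high should the climb be? The forecaster argued that the trifluoromethyl group would draw electron density from C2 and slow that attack. It reasoned that a good electrophile at C9 would make up part of this loss. The forecaster assumed that two molecules would give up translational and rotational freedom, and that the perpendicular approach would be demanding. It concluded that these effects would set the height of the barrier.

And the look of the saddle point as a whole? The forecaster judged the transition state to be central.

Now the geometry. The optimised structure has a C2-C9 distance of 1.86 Å at the transition state. The forecast of 2.05 Å for C2-C9 is 0.19 Å longer than the calculated value. The contact at the oxygen comes to a C7-O3 distance of 2.19 Å. The forecast of 2.35 Å for C7-O3 is 0.16 Å longer than the calculated value. The two finished bonds measure a C2-C9 distance of 1.51 Å at the product end of the path and a C7-O3 distance of 1.39 Å. The motion across the saddle has a single imaginary frequency of 563i cm-1, and of the stretching of the two forming bonds in the imaginary mode, C2-C9 makes up 58%.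

The next question concerns the electrons shared in each bond. The charges are IAO charges and the bond orders are of Wiberg's kind, in the IAO basis, at B3LYP-D3(BJ)/def2-SVP. The calculation assigns a C2-C9 bond order of 0.50 at the transition state and a C7-O3 bond order of 0.19. The two drawn double bonds stand at a C2-C7 bond order of 1.26 and a C9-O3 bond order of 1.51. C2-C9 stands at 51% of its change in bond order, and C7-O3 stands at 19% of its change in bond order. The two forming bonds have made 35% of their change in bond order on average. The blind forecast that the transition state would be central does not hold: the saddle point is early. Along the path the bonds change in one stage.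

Where does the charge go? Partner A has taken up 0.30 e of charge at the transition state, and partner B has given up 0.30 e of charge at the transition state. On O3 the path runs from a charge of -0.29 e on O3 at the reactant end of the path to a charge of -0.47 e on O3 at the transition state. On C9 it runs from a charge of 0.43 e on C9 at the reactant end of the path to a charge of 0.33 e on C9 at the transition state.

Which orbital pairing has the smaller gap? Partner A offers the HOMO of partner A at -6.7 eV at B3LYP-D3(BJ)/def2-SVP, and partner B offers the LUMO of partner B at -2.0 eV at B3LYP-D3(BJ)/def2-SVP. The gap from the HOMO of partner A to the LUMO of partner B at B3LYP-D3(BJ)/def2-SVP, 4.7 eV, is smaller than the gap from the HOMO of partner B to the LUMO of partner A at B3LYP-D3(BJ)/def2-SVP, 6.5 eV.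

What remains is the energy. The level is PBE0-D3(BJ)/def2-TZVP//B3LYP-D3(BJ)/def2-SVP in the gas phase and the energies are given in free energy (harmonic, 1 atm), unless something else is named; a barrier is counted from the complex of the two partners. The overall change is a reaction energy of -16.5 kcal/mol in free energy (harmonic, 1 atm) between the minima at the two ends of the path at PBE0-D3(BJ)/def2-TZVP//B3LYP-D3(BJ)/def2-SVP in the gas phase.

What does it cost to bring the partners into shape? The electronic distortion energy of partner B at B3LYP-D3(BJ)/def2-SVP in the gas phase, 11.3 kcal/mol, is smaller than that of partner A, 19.5 kcal/mol. The 19.5 kcal/mol of electronic energy to distort partner A, the 11.3 kcal/mol of electronic energy to distort partner B and the electronic interaction energy of -5.1 kcal/mol between them add up to the barrier of 25.7 kcal/mol in electronic energy above the separated molecules at B3LYP-D3(BJ)/def2-SVP in the gas phase.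

The climb itself comes to a barrier of 32.0 kcal/mol in free energy (harmonic, 1 atm) above the complex of the two partners at PBE0-D3(BJ)/def2-TZVP//B3LYP-D3(BJ)/def2-SVP in the gas phase. The blind forecast of 30.0 kcal/mol for the barrier in free energy (harmonic, 1 atm) above the complex of the two partners at PBE0-D3(BJ)/def2-TZVP//B3LYP-D3(BJ)/def2-SVP in the gas phase lies 2.0 kcal/mol under the calculated value and counts as a hit.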